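In `CC(=O)OC[n:9]1[n:7][n:5][c:3](-c2ccccc2)[n:2]1>>CC(=O)OC[N-:9][N+:2]#[C:3]c1ccccc1.[N:7]#[N:5]`, two bonds have to break, C3-N5 and N9-N7, and no bond forms between atoms that start unbonded. The step drawn here, read from left to right, is a loss of dinitrogen from a 2-substituted tetrazole to a nitrile imine. The reactant `CC(=O)OC[n:9]1[n:7][n:5][c:3](-c2ccccc2)[n:2]1` is built on a five-membered ring of four nitrogen atoms and one carbon atom, in the sequence N9, N7, N5, C3, N2. C3 is the ring's only carbon and carries a phenyl group as its third neighbour. N9 carries a methylene group as its third neighbour, and the methylene carbon is bonded to the single-bonded oxygen of an acetate ester. N7, N5 and N2 bear no substituent. The two bonds that break lie on either side of the adjacent pair N7 and N5, which leaves the ring as `[N:7]#[N:5]`, a neutral molecule with N7-N5 drawn as a triple bond. The other product, `CC(=O)OC[N-:9][N+:2]#[C:3]c1ccccc1`, is an open chain in which C3 has two neighbours, the phenyl carbon and N2, and N9 has two neighbours, N2 and the methylene carbon. In this chain C3-N2 is drawn as a triple bond. N2 bears a formal positive charge and N9 a formal negative charge, and the two charges cancel, which makes this product neutral overall as well. A barrier is counted from the reactant at its lowest located minimum; all barriers rest on electronic energies from B3LYP-D3(BJ)/def2-SVP; every structure stays as optimised in the gas phase; a solvent model changes the energy alone. This step's barrier is 41.7 kcal/mol in a conductor-like polarizable continuum model of acetonitrile and 42.8 kcal/mol in the SMD (solvation model based on density) continuum model of acetonitrile; the shift with the change of model is +1.1 kcal/mol. Taking the 274 counted steps of the class together, this change of model moves the barrier by +1.1 kcal/mol in the median; +0.7 kcal/mol to +1.3 kcal/mol covers eight of ten steps; this step belongs to those counted and lies within that span. Should a further step of the class come up, the barrier in the SMD model of acetonitrile is estimated as the one in the conductor-like model of acetonitrile plus 1.1 kcal/mol; the margin that goes with the estimate is 0.4 kcal/mol, the farthest that the span runs from its median; such a margin leaves each model's own error aside. Put to this step, the rule gives 41.7 kcal/mol plus 1.1 kcal/mol, or 42.8 kcal/mol: to the tenth the barrier computed in the SMD model of acetonitrile; with nothing added the gap would be 1.1 kcal/mol.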